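`N[c:3]1[cH:4][n:8][cH:9][n:2]1N`

Two amino groups sit on neighbouring atoms of the ring, one on C3 and one on N2, while C4 and C9 each carry one hydrogen and N8 carries nothing beyond its two ring bonds. The reaction as drawn is `N[c:3]1[cH:4][n:8][cH:9][n:2]1N>>N/[C:3]([C@@H:4]1[N:8]=[CH:9]1)=[N:2]\N`, in plain form `Nc1cncn1N` to `N/N=C(\N)[C@H]1C=N1`.

By its class are meant the steps of two public data sets, computed anew, that share its pattern of bonds formed, broken and changed in order between the same elements.

What is the reactant? It is an imidazole, a five-membered ring of three carbons and two nitrogens, with one amino group on a ring carbon and the other on a ring nitrogen. C9 stands between the two ring nitrogens, N2 and N8. C3 stands between N2 and C4, and C4 is bonded to N8.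

Which bond is lost, and which is new? N2-C9 breaks, so the five-membered ring opens. C9-C4 forms between the two carbons that flank N8. The step has one bond that forms and one that breaks.

Which bonds change only in order? C3-C4 drops to a single bond, and C4-N8 drops to a single bond. N2-C3 rises to a double bond, and C9-N8 gains double-bond character.

What is new in the product? It holds a three-membered ring of C4, N8 and C9, in which C4 and C9 each keep their hydrogen, and C4 is a stereocentre as drawn. That ring hangs on C3, which now bears its amino group and a double bond to N2. N2 bears its amino group and stands in an open chain.

Does any atom leave or change its partner among the hydrogens? None does, and the product is an isomer of the reactant.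

Electronic energies in the gas phase, barriers from the minimum at the reactant end of the path; both levels on geometries from B3LYP-D3(BJ)/def2-SVP.

This step's barrier reads 93.2 kcal/mol at B3LYP/def2-SVP and 93.8 kcal/mol at B3LYP-D3(BJ)/def2-SVP, a move by +0.6 kcal/mol.

For that change the class's median is +0.2 kcal/mol over 52 steps computed alike; eight of ten lie between -0.2 kcal/mol and +0.5 kcal/mol; this step lies over the upper end of that span.

A small median move, +0.2 kcal/mol: what counts on a next step of this class computed alike is the allowance, 0.4 kcal/mol around the barrier at B3LYP/def2-SVP with the median added: it held in eight of ten or more of these steps.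

On this step itself 93.2 kcal/mol with the median added gives 93.4 kcal/mol, 0.4 kcal/mol from the 93.8 kcal/mol at B3LYP-D3(BJ)/def2-SVP: within that allowance; the allowance is the longer of the span's two sides, so a step beyond the span's nearer end can still lie within the allowance; taken as it is, the barrier at B3LYP/def2-SVP misses that at B3LYP-D3(BJ)/def2-SVP by 0.6 kcal/mol; this step is one of the 52 steps counted.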